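`O=C1N([C@@H](c2nc3ccccc3c(n2)C)C)C(=O)[C@@H]2[C@H](N1C)N=C([N:7]1[CH2:2][CH2:4][CH2:6][C@@H:3]([CH2:5]1)[NH2:1])N2CC#CC`

The moving part is the saturated ring C2-C4-C6-C3-C5-N7, which hangs from a fused bicyclic core through its nitrogen. The whole molecule is `O=C1N([C@@H](c2nc3ccccc3c(n2)C)C)C(=O)[C@@H]2[C@H](N1C)N=C([N:7]1[CH2:2][CH2:4][CH2:6][C@@H:3]([CH2:5]1)[NH2:1])N2CC#CC`. What happens here is a piperidine ring passing out of its chair. The ring carries a single substituent of its own: N1, a free amino group, sits on C3, and C5 is the methylene between C3 and N7. A neural network potential named OrbMol v2 gave the energies and structures. On the other side of N7 lies C2, and then C4 and C6, plain methylene links that close the ring back to C3. N7 is bonded to the core carbon that also holds a double bond to a ring nitrogen, and the neighbouring core nitrogen carries a butynyl chain. Further off, the other ring of the core holds a pair of carbonyl groups and a methyl on nitrogen. The nitrogen between those carbonyls bears a stereogenic carbon with a methyl group and a methylquinazoline.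

The drawing leaves several matters open. Does N1 begin axial or equatorial, and what shape does the ring reach at the far minimum? Does N7 stay pyramidal along the way, or does it go planar beside the core carbon? How deeply is the ring puckered at each point, and does the saddle point resemble the chair or the boat-like form? What does the passage cost, and how far above its start does it end? Does the free-energy picture differ from the electronic one?

The geometry comes first, read at the start, the top and the end of the step. N1 on C3 is equatorial in the starting chair. From the chair the ring goes over to a boat-like form. The total of the bond angles around N7 reads 358° in the transition structure, against about 345° in the chair and about 360° in the boat-like form. The ring's puckering amplitude reads 0.59 Å at the transition state, against 0.55 Å in the chair and 0.76 Å in the boat-like form.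

The energies follow. Counting starts at the starting minimum, with gas-phase electronic energy, except where stated. The passage out of the chair costs a 9.5 kcal/mol barrier in electronic energy. The barrier rests on a single initial conformer. The step ends 4.3 kcal/mol above its start in electronic energy. The potential was trained to match ωB97M-V with def2-TZVPD. The profile also gives 5.2 kcal/mol in electronic energy for the reverse step. Thermal terms give a barrier of 10.3 kcal/mol in free energy at 298 K, low modes treated after Grimme. In free energy at 298 K, end minus start is 5.0 kcal/mol. Other ways out of this chair, and the other chair, were not computed.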